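In `N/[C-:9]=C/[N@@H+:8](N)[CH3:7]` the methyl carbon C7 sits on N8, a nitrogen drawn with a positive charge that also carries a hydrogen, an amino group and a vinyl carbon. That vinyl carbon is doubly bonded to C9, which is drawn with a negative charge and bears an amino group of its own. C9 and N8 are thus separated by one carbon.

What has to change to reach `N/[C:9](=C/[NH:8]N)[CH3:7]`? The methyl group leaves the nitrogen and arrives on the carbon. C7-N8 breaks and C7-C9 forms, and both formal charges are gone in the product as drawn. The double bond between C9 and its neighbour stays where it is.

Which atoms take part at the saddle point? C7, N8, the vinyl carbon between them and C9 form a ring of four atoms there, with the methyl carbon held between the atom it leaves and the atom it joins.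

How high is the climb for this methyl shift? An energy needs a convention, and here barriers are counted from the minimum at the reactant end of the path; unless something else is named they are given in electronic energy, in the gas phase, at B3LYP-D3(BJ)/def2-SVP. On those terms the calculation gives a barrier of 39.9 kcal/mol in electronic energy above the minimum at the reactant end of the path at B3LYP-D3(BJ)/def2-SVP in the gas phase. For the whole step it gives a reaction energy in electronic energy between the minima at the two ends of the path at B3LYP-D3(BJ)/def2-SVP in the gas phase that comes to -59.9 kcal/mol.

How far does the number move when the energy is taken again at another level, on the same set of optimised structures? Take away the dispersion term and keep everything else, and the calculation gives a barrier of 39.8 kcal/mol in electronic energy above the minimum at the reactant end of the path at B3LYP/def2-SVP//B3LYP-D3(BJ)/def2-SVP in the gas phase. As the calculation has it, going from B3LYP-D3(BJ)/def2-SVP to B3LYP/def2-SVP//B3LYP-D3(BJ)/def2-SVP, in electronic energy in the gas phase, moves the barrier, counted from the minimum at the reactant end of the path, by 0.1 kcal/mol, which counts as about the same. The step as a whole then has a reaction energy in electronic energy between the minima at the two ends of the path at B3LYP/def2-SVP//B3LYP-D3(BJ)/def2-SVP in the gas phase that comes to -60.5 kcal/mol.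

What does the third level give? There the calculation yields a barrier of 45.3 kcal/mol in electronic energy above the minimum at the reactant end of the path at M06-2X/def2-TZVP//B3LYP-D3(BJ)/def2-SVP in the gas phase, and for the step a reaction energy in electronic energy between the minima at the two ends of the path at M06-2X/def2-TZVP//B3LYP-D3(BJ)/def2-SVP in the gas phase that comes to -60.0 kcal/mol. Set against the geometry's own level, going from B3LYP-D3(BJ)/def2-SVP to M06-2X/def2-TZVP//B3LYP-D3(BJ)/def2-SVP, in electronic energy in the gas phase, raises the barrier, counted from the minimum at the reactant end of the path, by 5.4 kcal/mol.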